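Bonds to make and to break, read off `C/[N:3]=[N+:5](\C)[N-:7]C(=O)C(F)(F)F.C/[CH:4]=[CH:8]/CC#N>>C[N:3]1[N:5](C)[N:7](C(=O)C(F)(F)F)[C@H:8](CC#N)[C@H:4]1C`: N3-C4 and N7-C8 form, and nothing breaks outright as drawn. The step drawn here, read from left to right, is a 1,3-dipolar cycloaddition of an azimine to an alkene.

Note to self on the left side: the azimine is a chain of three nitrogens, N3, N5 and N7. N3 carries a methyl group and is double-bonded to N5. N5 carries the formal plus charge and a second methyl group. N7 carries the formal minus charge and a trifluoroacetyl group: its carbonyl carbon is attached directly to N7, and that carbon bears the trifluoromethyl group. The partner is an open-chain nitrile with one carbon-carbon double bond, C4-C8, drawn trans. C4 has a methyl group and one hydrogen. C8 has one hydrogen and a cyanomethyl group, a methylene end leading to the cyano group.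

Right side: one molecule, a saturated ring of five atoms, three nitrogens and two carbons, running N3, N5, N7, C8, C4 and back to N3. N3-N5 drops to a single bond. C4-C8 drops to a single bond as well. The drawing of the product has no formal charges, and each ring nitrogen has three single bonds. C4 and C8 are now stereocentres, each with four different substituents and a defined configuration in the drawing.

Each reaction energy is taken between the separate, relaxed molecules of the two sides; the comparison is of electronic energies in the gas phase; one set of geometries, optimised at B3LYP-D3(BJ)/def2-SVP, serves both levels. For this step the calculation gives a reaction energy of -37.7 kcal/mol at B3LYP/def2-SVP and of -49.3 kcal/mol at B3LYP-D3(BJ)/def2-SVP, a shift of -11.6 kcal/mol. Over 232 counted steps of this class, the same change of level shifts the reaction energy by -9.4 kcal/mol in the median, by -10.9 kcal/mol to -7.8 kcal/mol in eight of ten; among those counted, this step lies under that span. For a further step of this class, take 9.4 kcal/mol off its reaction energy at B3LYP/def2-SVP to estimate the one at B3LYP-D3(BJ)/def2-SVP, with a margin of 1.6 kcal/mol, as far as that span reaches from the median; that margin is on the change of level alone. Worked on this step, -37.7 kcal/mol less 9.4 kcal/mol makes -47.1 kcal/mol; the value computed at B3LYP-D3(BJ)/def2-SVP is -49.3 kcal/mol; 2.2 kcal/mol apart, outside the margin.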